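Student: how do I work out what happens between these two molecules, and how high the barrier is?

Let us put it as a problem. Take the reaction `C[C:4](N)=[O:9].[H]/N=[C:6](/C)[CH:3](C)[CH3:5]>>C[CH:3]=[CH2:5].[H]/N=[C:6](/C)[C:4](C)(N)[OH:9]`. How high is the barrier, and what are the four distances C6-C4, H5-O9, C3-C6 and C5-H5 at the transition state?

The RGD1 data set reports no path followed from this saddle point at a DFT level; it assigned the saddle point to this reaction with a trained classifier. The saddle point and the energies are the set's: electronic energies at B3LYP-D3/TZVP in the gas phase, each side as the set optimised it, each molecule on its own. Ours, at B3LYP-D3(BJ)/def2-SVP on the set's geometries, are the bond orders (Wiberg, IAO basis) and the IAO charges.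

Read the drawn structures side by side. In the reactants, the imine carbon C6 is bonded to C3, and C3 carries the methyl carbon C5 with its hydrogen H5. The amide has C4 doubly bonded to O9. In the products, C6 sits on C4 and the former H5 sits on O9. Two bonds form, C6-C4 and H5-O9. Two bonds break, C3-C6 and C5-H5. C3-C5 rises to a double bond, which gives propene, and C4-O9 drops to a single bond.

What kind of transition state does this make? Count round the reacting atoms: C6, C4, O9, H5, C5, C3 and back to C6. The reacting atoms form a ring of six atoms.

How far apart are the atoms in that ring? The optimised saddle point has 2.15 Å for C6-C4 and 1.18 Å for H5-O9 and 2.21 Å for C3-C6 and 1.39 Å for C5-H5 at the transition state.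

How far have the two breaking bonds come? In bond order, at the transition state, C5-H5 and C3-C6 are about equally far along. And the four bonds as a group? Here the four forming and breaking bonds have made 54% of their change in bond order on average at the transition state, and the transition state is central.

How high is the climb? The calculation gives an 88.4 kcal/mol barrier above the separate reactants.

Where do the products lie? The two sides differ by a reaction energy of 29.6 kcal/mol. For the back reaction there is a reverse barrier above the separate products that comes to 58.8 kcal/mol.

In short: a barrier of 88.4 kcal/mol above the separate reactants at B3LYP-D3/TZVP; C6-C4 at 2.15 Å and H5-O9 at 1.18 Å and C3-C6 at 2.21 Å and C5-H5 at 1.39 Å at the transition state. A second calculation, at the more reliable ωB97M-V/def2-TZVP//B3LYP-D3(BJ)/def2-SVP and with each molecule at its lowest located minimum, gives this step a forward barrier of 96.1 kcal/mol.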